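Two new bonds have to be made in `C[C:1]1=[N+:9]([O-:2])CCC1.C[C:4]#[C:8]CO>>C[C@@:1]12CCC[N:9]1[O:2][C:4](C)=[C:8]2CO`: C1-C8 and O2-C4. No bond is drawn as broken outright. C1-N9 drops to a single bond, and C8-C4 passes from a triple to a double bond. N9-O2 is drawn single on both sides, while the formal charges that N9 and O2 carry in `CC1=[N+]([O-])CCC1` are gone in `CC1=C(CO)[C@]2(C)CCCN2O1`. The step drawn here, read from left to right, is a 1,3-dipolar cycloaddition of a nitrone to an alkyne.

The cyclic partner `C[C:1]1=[N+:9]([O-:2])CCC1` has a ring of five members. Within it C1 carries a methyl group and a double bond to N9, and N9 carries O2. In `C[C:4]#[C:8]CO` the triple bond joins C4, which bears a methyl group, to C8, which bears a hydroxymethyl group. The drawn result places C8 on C1 and C4 on O2. C1 then has its methyl group, N9, C8 and a ring methylene carbon as neighbours. The atoms C1, N9, O2, C4 and C8 make up a new ring, fused to the old one at C1-N9, with the hydroxymethyl group on C8 and the methyl group on C4.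

The drawings leave open what the path itself looks like, and the calculation supplies that. Unless something else is named, an energy here is an electronic energy at B3LYP-D3(BJ)/def2-SVP in the gas phase and a barrier is counted from the complex of the two partners. Likewise, bond orders are Wiberg bond orders in the IAO basis and charges are IAO charges.

The pairs to watch are C1 with C8 and O2 with C4. 3% of the way along the stretch of the path in which the bonds change, the electronic energy at B3LYP-D3(BJ)/def2-SVP in the gas phase lies 10.9 kcal/mol above the complex of the two partners; C1-C8 measures 2.64 Å (bond order 0.05), O2-C4 measures 2.47 Å (0.07).

Where does the transition state lie? The transition state lies at 41% of the stretch of the path in which the bonds change.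

What separates C1 from C8 and O2 from C4 there? 41% of the way along the stretch of the path in which the bonds change, the electronic energy at B3LYP-D3(BJ)/def2-SVP in the gas phase lies 20.9 kcal/mol above the complex of the two partners; C1-C8 measures 2.19 Å (bond order 0.34), O2-C4 measures 2.08 Å (0.33).

How far have the bond changes come at that point? Judged by how far the bond changes have come at the transition state, 32% on average (under 40% early, over 60% late), the transition state is early; the per cent of the stretch says where it lies on the way, which is another measure.

And how high does the transition state stand? The calculation gives a barrier that comes to 20.9 kcal/mol above the complex of the two partners, in electronic energy at B3LYP-D3(BJ)/def2-SVP in the gas phase. Beside it stands a barrier that comes to 22.9 kcal/mol above the complex of the two partners, in electronic energy at ωB97M-V/def2-TZVP//B3LYP-D3(BJ)/def2-SVP in the gas phase.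

In the calculation, the path runs in one stage.

Then C1-C8 and O2-C4 are the bonds to read once more. 100% of the way along the stretch of the path in which the bonds change, the electronic energy at B3LYP-D3(BJ)/def2-SVP in the gas phase lies 24.5 kcal/mol below the complex of the two partners; C1-C8 measures 1.58 Å (bond order 0.93), O2-C4 measures 1.41 Å (1.01).

The path goes on beyond the point at 100% of that stretch: the energy there is still 10.8 kcal/mol above the minimum at the product end of the path. The step comes out with a reaction energy of -35.3 kcal/mol between the minima at the two ends of the path, in electronic energy at B3LYP-D3(BJ)/def2-SVP in the gas phase.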